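Two bonds have to break in `C[Si](C)(C)[C:5]1=[C:1](C)[CH2:7][S@@:9](=O)[O:6][CH2:4]1>>C[Si](C)(C)[C:5]([C:1](C)=[CH2:7])=[CH2:4].O=[S:9]=[O:6]`: C7-S9 and C4-O6. As drawn, C7-C1 rises to a double bond, C5-C4 rises to a double bond, O6-S9 rises to a double bond, and C1-C5 drops to a single bond. As drawn, from left to right, this step is a retro-hetero-Diels-Alder loss of sulfur dioxide from a sultine to a diene.

The reactant is a six-membered ring, and it is worth walking round it atom by atom. C5 carries the trimethylsilyl group and is drawn double-bonded to C1, which carries a methyl group. C1 is joined to the methylene carbon C7, C7 to the sulfur S9, S9 to the ring oxygen O6, O6 to the methylene carbon C4, and C4 back to C5. S9 also carries an oxygen outside the ring, and its configuration is drawn as defined. Each of the breaking bonds links a methylene carbon to a heteroatom of the ring: C7 to S9, and C4 to O6. Once both are gone, S9 and O6 leave with the outer oxygen as sulfur dioxide, `O=S=O`, and the four carbons C4, C5, C1 and C7 remain as the diene `[CH2:7]=[C:1](C)[C:5](=[CH2:4])[Si](C)(C)C`, with the silyl group still on C5 and the methyl group still on C1.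

What the drawing leaves open is the energy of the path and the position of its transition state. For all that comes now, unless something else is named, an energy here is an electronic energy at B3LYP-D3(BJ)/def2-SVP in the gas phase and a barrier is counted from the minimum at the reactant end of the path. Likewise, the bond orders are of Wiberg's kind, in the IAO basis. At the transition state the reacting atoms form a ring of six atoms, and the calculation classes its shape as endo. Along the path the bonds change in one stage.

Where does the transition state lie? 42% of the stretch of the path in which the bonds change lies before the transition state. At that place the pairs to watch are C7 with S9 and C4 with O6: 42% into the stretch of the path in which the bonds change, the electronic energy at B3LYP-D3(BJ)/def2-SVP in the gas phase stands at 15.2 kcal/mol above the minimum at the reactant end of the path; C7-S9 is 2.23 Å long (bond order 0.44), C4-O6 is 2.01 Å long (0.37).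

Is this transition state early, central or late? Early or late is judged here by the bond orders: on average the two breaking bonds have come 55% of their way at the transition state (early under 40%, late over 60%), which makes it central; the place on the way, in per cent of the stretch, is a second measure.

How high does the path stand there? The calculation finds a barrier that comes to 15.2 kcal/mol above the minimum at the reactant end of the path, in electronic energy at B3LYP-D3(BJ)/def2-SVP in the gas phase. Beside it stands a barrier that comes to 19.5 kcal/mol above the minimum at the reactant end of the path, in electronic energy at ωB97M-V/def2-TZVP//B3LYP-D3(BJ)/def2-SVP in the gas phase.

What becomes of C7-S9 and C4-O6 beyond the transition state? 97% into the stretch of the path in which the bonds change, the electronic energy at B3LYP-D3(BJ)/def2-SVP in the gas phase stands at 8.2 kcal/mol above the minimum at the reactant end of the path; C7-S9 is 2.67 Å long (bond order 0.13), C4-O6 is 2.61 Å long (0.06). The path goes on beyond the point at 97% of that stretch: the energy there is still 3.4 kcal/mol above the minimum at the product end of the path. The whole step carries a reaction energy that comes to 4.8 kcal/mol between the minima at the two ends of the path, in electronic energy at B3LYP-D3(BJ)/def2-SVP in the gas phase.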